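What is bonded to what in this sulfur compound, and which bonds change when it rearranges? Start from the drawing: `O=[S@:1](c1ccc(Cl)cc1)[O:3][CH2:5][CH:4]=[CH2:7]>>O=[S@@:1](c1ccc(Cl)cc1)([CH2:7][CH:4]=[CH2:5])=[O:3]`. As drawn, from left to right, this step is a [2,3] rearrangement of an allyl sulfinate to an allyl sulfone. In the reactant, S1 carries three groups: a chlorophenyl ring with its chlorine para to sulfur, an unlabelled oxygen joined by a double bond, and O3 joined by a single bond. O3 in turn bears the allyl chain: C5 is a methylene carbon, C4 bears one hydrogen, and C7 is the terminal methylene carbon of the C7-C4 double bond. The new bond C7-S1 forms at the end of the chain remote from O3, and C5-O3 breaks. C7-C4 drops to a single bond, C4-C5 rises to a double bond, and O3-S1 rises to a double bond. In the product, C7 is a methylene carbon on sulfur, C5 is the terminal methylene carbon of the chain, and S1 bears two double-bonded oxygens. At the saddle point the reacting atoms form a ring of five atoms. Every barrier here is an electronic energy at B3LYP-D3(BJ)/def2-SVP; nothing was optimised in a solvent model: the gas-phase geometries are kept, and the energy in such a model is computed on them as they are; every barrier is taken from the reactant at its lowest located minimum. In the gas phase this step's barrier is 35.3 kcal/mol; in a conductor-like polarizable continuum model of toluene it is 33.8 kcal/mol; the shift with the change of medium is -1.5 kcal/mol. Among the steps counted for the class, 96 in all, the median of the shifts is -1.7 kcal/mol, and -2.4 kcal/mol to -1.4 kcal/mol is the span of eight in ten; this step, itself counted, lies within that span. Where a further step of this class comes in, take 1.7 kcal/mol off its barrier in the gas phase to estimate the one in the conductor-like model of toluene; the margin on that is 0.7 kcal/mol (so far does the span reach from its median); that margin is on the change of medium alone. With this step's own numbers the rule reads 35.3 kcal/mol less 1.7 kcal/mol, or 33.6 kcal/mol, and the calculation in the conductor-like model of toluene has 33.8 kcal/mol, and that leaves 0.2 kcal/mol, inside the margin; with nothing taken off the gap would be 1.5 kcal/mol.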